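`Br[C:9](=[CH2:1])[CH:8]=[O:7].C1[CH:5]=[CH:4]1`

C1-C5 and O7-C4 are the two bonds to be made in `Br[C:9](=[CH2:1])[CH:8]=[O:7].C1[CH:5]=[CH:4]1>>Br[C:9]1=[CH:8][O:7][C@@H:4]2C[C@@H:5]2[CH2:1]1`. As drawn, from left to right, this step is a hetero-Diels-Alder reaction of a heterodiene with an alkene. The heterodiene `[CH2:1]=[C:9](Br)[CH:8]=[O:7]` is an aldehyde: its four-atom chain runs from the carbonyl oxygen O7 through the formyl carbon C8 and C9, which carries the bromine, to the methylene end C1. The alkene `[CH:4]1=[CH:5]C1` is cyclopropene, a three-membered ring closed by a methylene carbon, with C4 and C5 as its two doubly bonded carbons. C1-C9, C8-O7 and C5-C4 each drop to a single bond, and C9-C8 rises to a double bond. The product `Br[C:9]1=[CH:8][O:7][C@@H:4]2C[C@@H:5]2[CH2:1]1` has a new six-membered ring, fused to the three-membered ring at C4 and C5, in which O7 now bears C4, C1 bears C5, and the bromine stands on a double-bond carbon, C9. Both barriers count from the separated molecules, at B3LYP-D3(BJ)/def2-SVP in the gas phase, with geometries and harmonic frequencies of that level; in this class two molecules meet at the saddle point. This step's numbers are for its exo transition state, which lies above the endo one. Vibrations keep half a quantum each even at absolute zero: the zero-point energy; its change on the way to the saddle point goes into the barrier. This step's barrier is 8.0 kcal/mol in electronic energy and 9.5 kcal/mol with zero-point energy: a correction of +1.5 kcal/mol. 153 of this class's steps give a median correction of +1.7 kcal/mol; their middle four fifths span +1.4 kcal/mol to +2.0 kcal/mol; the step told here lies inside that range. To estimate a further step of this class, add 1.7 kcal/mol to its electronic barrier and expect to be within 0.3 kcal/mol, as for at least four in five counted steps. 8.0 kcal/mol plus 1.7 kcal/mol makes 9.7 kcal/mol; computed: 9.5 kcal/mol; the gap, 0.2 kcal/mol, lies inside the margin.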